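`[Pd:3](<-[P:5](C(C)(C)C)(c1ccccc1-c1ccccc1)C(C)(C)C)([C@@H:2](C(OC)=O)[CH2:4]c1ccccc1N1CCN(Cc2nc[nH]c2C)C1=O)[Br:6]`

An alkyl chain bearing a methyl ester sits on Pd3 through C2, and its neighbour C4 carries a benzene ring with a cyclic urea at the ortho position, the far urea nitrogen leading through a methylene to a methylimidazole: `[Pd:3](<-[P:5](C(C)(C)C)(c1ccccc1-c1ccccc1)C(C)(C)C)([C@@H:2](C(OC)=O)[CH2:4]c1ccccc1N1CCN(Cc2nc[nH]c2C)C1=O)[Br:6]>>[PdH:3]<-1(<-[CH:2](=[CH:4]1c1ccccc1N1C(N(Cc2c([nH]cn2)C)CC1)=O)C(=O)OC)([Br:6])<-[P:5](c1ccccc1-c1ccccc1)(C(C)(C)C)C(C)(C)C`. The step is the loss of a beta hydrogen from a palladium alkyl to the metal. The ligands on Pd3 at the start include a biphenylyl di-tert-butylphosphine and bromide. Both geometries and energies are those of a neural network potential, OrbMol v2. The drawing omits it, but at the start H4 and C4 are already held by Pd3, an agostic contact. By the drawing, Pd3-H4 forms, and C4-H4 breaks; C4 joins Pd3 as part of the bound alkene.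

A blind forecast, given the kind of step, the drawing and a short note on the start but no number, began from the contact already in place. The forecaster reasoned that the hydrogen was already stretched toward the metal, leaving only a small cost to finish the cleavage while C2 and C4 slid into side-on contact. The large phosphine was taken to keep the metal low-coordinate, though it also crowded the forming alkene, and the bromide seemed a comfortable partner opposite the new hydride, easing both the end and the saddle. The ester on C2 appeared to strengthen the palladium-carbon bond and favour the start, while the aryl ring on C4 helped carry positive character during the transfer, its ortho urea adding pressure on the alkene held opposite the phosphine. Trading a carbon-hydrogen and a metal-carbon bond for a metal-hydride bond and a pi contact looked mildly uphill to the forecaster. An uphill step suggested a late saddle, with Pd3-H4 almost at its final length and C4-H4 well stretched.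

OrbMol v2 imitates ωB97M-V/def2-TZVPD, and a small network trained at that level on similar steps corrected the electronic energies. At the start C2 stands across Pd3 from P5, at the end the former H4 from Br6, and no rearranged form was examined. Barriers start from the starting minimum, as gas-phase electronic energy, if nothing else is said. This step has a barrier that comes to 2.7 kcal/mol in electronic energy. One initial conformer stands behind the barrier. The guess of 6.5 kcal/mol for the barrier in electronic energy turned out 3.8 kcal/mol too high. Counted from the start, the final form is 1.8 kcal/mol lower in electronic energy, and for end minus start in electronic energy the forecast was 3.5 kcal/mol, 5.3 kcal/mol too high. Thermal terms stem from the potential without the correction. The corrected profile gives an activation barrier of 1.4 kcal/mol in free energy (298 K, one atmosphere, low modes after Grimme). In free energy at 298 K, end minus start is -2.8 kcal/mol. In one direction, forward or back, the barrier lies near the method's error. Zero-point energy is not part of the electronic energies, and a hydrogen moves in this step.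

C4-H4 is 1.19 Å in the starting form and 1.65 Å at the top of the barrier, and the guess for C4-H4 at the saddle, 1.48 Å, turned out 0.17 Å too short. At the top of the barrier Pd3-H4 is 1.55 Å, in the final form 1.52 Å, and on Pd3-H4 at the transition state the forecaster said 1.58 Å, which is 0.03 Å too long. Pd3-C4 goes from 2.34 Å in the starting form to 2.27 Å at the top of the barrier. Pd3-C2 runs from 2.03 Å in the starting form to 2.14 Å at the top of the barrier and to 2.34 Å in the final form. At the top of the barrier C2-C4 comes to 1.41 Å; it is 1.48 Å in the starting form and 1.36 Å in the final form. In the starting form Pd3-P5 is 2.43 Å, at the top of the barrier 2.36 Å, in the final form 2.29 Å. In the starting form Pd3-Br6 is 2.46 Å, at the top of the barrier 2.52 Å, in the final form 2.56 Å. The angle P5-Pd3-H4 passes from 84° at the top of the barrier to 69° in the final form. At the end the two groups on the bound alkene stand on opposite sides of the double bond.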